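How far along its path does the saddle point of this step lie, and does the step go with the rest of its class?

Good question; let us take it slowly. Begin at the reactant end of the path, before any bond has started to change, with the reaction as drawn: `C[C:7](=O)[C@@:2]1(C)[CH:9]=[CH:3][CH:5]=[CH:1]1>>C[C:7](=O)[C@@H:9]1[C:2](C)=[CH:1][CH:5]=[CH:3]1`. The molecule at that end is `CC(=O)C1(C)C=CC=C1`, and the molecule at the other end is `CC(=O)[C@H]1C=CC=C1C`. As drawn, from left to right, this step is a [1,5]-sigmatropic shift of an acyl group around a cyclopentadiene ring.

Look at the reactant atom by atom. Its ring has five carbons. C2 is the one ring carbon with no hydrogen on it: it carries a methyl group and an acetyl group, and its two ring neighbours are C1 and C9. The acetyl group is joined to the ring through its carbonyl carbon, C7, which also bears a methyl group and a doubly bonded oxygen. The other ring atoms, C9, C3, C5 and C1, each bear one hydrogen. The two ring double bonds lie between C9 and C3 and between C5 and C1.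

Now read across to the product. C7 stands on C9, a ring neighbour of the carbon that held it in the reactant. C9 carries its hydrogen and the acetyl group, and it has no ring double bond. C2 keeps its methyl group and has no acetyl group on it. The ring double bonds now lie between C2 and C1 and between C3 and C5. Every hydrogen stays on the carbon that held it in the reactant, and the oxygen and the methyl group of the acetyl group travel with C7.

So let us list the changes. At C7, one bond forms and one breaks. C7-C9 forms. C7-C2 breaks. Around the ring, four bonds change their order. C2-C1 rises to a double bond. C3-C5 rises to a double bond. C9-C3 drops to a single bond. C5-C1 drops to a single bond. Of the two carbons that exchange the acetyl group, C2 bears a methyl group and C9 bears a hydrogen.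

How far have C7-C9 and C7-C2 come at the saddle point?

A bond's progress is the share made of its change in Wiberg bond order from end to end of the path; the energies, electronic, in the gas phase, at B3LYP-D3(BJ)/def2-SVP, count from the minimum at the reactant end of the path. The barrier comes to 19.0 kcal/mol, the reaction energy to -2.8 kcal/mol. The saddle point in numbers: C7-C9 1.92 Å (bond order 0.42) and C7-C2 1.93 Å (bond order 0.42). On the mean the two forming and breaking bonds have come 49% of their way at the saddle point; the 97 steps of its class computed alike show a median of 50%, eight of ten between 48% and 52%: this step lies at the lower edge of that span, within a point of its end. Of these steps the half with a reaction energy of -1.7 kcal/mol or under has its saddle points at a median of 49%, the other half at 50%: within a point of each other: in this class the two halves do not part; this step is of the half with the lower reaction energies. Three classes computed alike, in the order of their median reaction energies, each with that median and with the median of how far the bonds have come at its saddle points: 74 steps of the kind a 1,2-shift of hydrogen in a singlet carbene: -53.6 kcal/mol, 48%; 33 steps of the kind a four-centre beta-elimination of a 2-substituted ethylsilane: -6.3 kcal/mol, 54%; this step's own class, 97 steps: -1.7 kcal/mol, 50%. A next step of this step's class has 2 points to allow for around the class's median: eight of ten or more of its steps keep within that.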